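In `FC(F)(F)[C:9]([CH:5]=[C:7]=[O:3])=[O:4]` the trifluoromethyl group sits on the carbonyl carbon C9, which bears O4 and is bonded to C5; C5 carries one hydrogen and is bonded to the ketene carbon C7, which bears O3. The partner `[CH:8]#[CH:2]` has only a hydrogen on each of C8 and C2. The reaction as drawn is `FC(F)(F)[C:9]([CH:5]=[C:7]=[O:3])=[O:4].[CH:8]#[CH:2]>>FC(F)(F)[c:9]1[cH:5][c:7](=[O:3])[cH:2][cH:8][o:4]1`. As drawn, from left to right, this step is a [4+2] cycloaddition of an alpha-oxoketene with an alkyne to a 4H-pyran-4-one. Two new bonds close the ring: O4-C8 and C7-C2.

From the structures one would expect C7 to be highly electrophilic. The trifluoromethyl group on C9 should lower the orbitals of the four-atom component further. The forecaster reasoned that acetylene was the weak point, with no substituent and poorly matched orbitals. It expected a cost for bending two linear units, the ketene group and the alkyne, into a cyclic structure. C7-C2 forming ahead of O4-C8 should ease the approach somewhat. For the reaction energy, the forecaster reasoned that two pi bonds would be exchanged for two sigma bonds. It expected this exchange to be strongly exothermic. The conjugated product ring should add further stabilization. The forecaster judged the lost conjugation of the ketene to be a minor offset.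

Now the height of the climb. Energies are given in electronic energy at ωB97M-V/def2-TZVP//B3LYP-D3(BJ)/def2-SVP in the gas phase, unless something else is named, and a barrier is counted from the separated molecules. Reaching the saddle point takes a 21.0 kcal/mol barrier in electronic energy above the separated molecules at ωB97M-V/def2-TZVP//B3LYP-D3(BJ)/def2-SVP in the gas phase. The blind forecast of 25.0 kcal/mol for the barrier in electronic energy above the separated molecules at ωB97M-V/def2-TZVP//B3LYP-D3(BJ)/def2-SVP in the gas phase was 4.0 kcal/mol too high.

With zero-point energy, the climb comes out as a 22.2 kcal/mol barrier in electronic energy with zero-point energy above the separated molecules at ωB97M-V/def2-TZVP//B3LYP-D3(BJ)/def2-SVP in the gas phase. Next comes a 21.3 kcal/mol barrier in enthalpy above the separated molecules at ωB97M-V/def2-TZVP//B3LYP-D3(BJ)/def2-SVP in the gas phase. Then, going from electronic energy to free energy (harmonic, 1 atm) at B3LYP-D3(BJ)/def2-SVP in the gas phase raises the barrier, counted from the separated molecules, by 11.7 kcal/mol. That kind of energy has a 32.7 kcal/mol barrier in free energy (harmonic, 1 atm) above the separated molecules at ωB97M-V/def2-TZVP//B3LYP-D3(BJ)/def2-SVP in the gas phase. Treating the low modes after Grimme gives a 32.7 kcal/mol barrier in free energy (low modes after Grimme, 1 atm) above the separated molecules at ωB97M-V/def2-TZVP//B3LYP-D3(BJ)/def2-SVP in the gas phase. For a dissolved species the standard state is a solution of unit molarity, the reference concentration to which its free energy is referred. On that standard state the saddle point requires a 30.8 kcal/mol barrier in free energy (harmonic, 1 M) above the separated molecules at ωB97M-V/def2-TZVP//B3LYP-D3(BJ)/def2-SVP in the gas phase. With the low modes after Grimme on the same standard state, the figure is a 30.8 kcal/mol barrier in free energy (low modes after Grimme, 1 M) above the separated molecules at ωB97M-V/def2-TZVP//B3LYP-D3(BJ)/def2-SVP in the gas phase.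

A barrier also depends on its zero. The two partners form a complex, the minimum at the reactant end of the path. From that complex the climb amounts to a 23.8 kcal/mol barrier in electronic energy above the complex of the two partners at ωB97M-V/def2-TZVP//B3LYP-D3(BJ)/def2-SVP in the gas phase. The free energy on the molar standard state has a 28.4 kcal/mol barrier in free energy (harmonic, 1 M) above the complex of the two partners at ωB97M-V/def2-TZVP//B3LYP-D3(BJ)/def2-SVP in the gas phase.

Where the step leads remains. The path ends with a -54.9 kcal/mol reaction energy in electronic energy between the minima at the two ends of the path at ωB97M-V/def2-TZVP//B3LYP-D3(BJ)/def2-SVP in the gas phase. The path also has a -59.5 kcal/mol reaction energy in electronic energy between the minima at the two ends of the path at B3LYP-D3(BJ)/def2-SVP in the gas phase. The separated sides show a -57.6 kcal/mol reaction energy in electronic energy between the separate, relaxed molecules of the two sides at ωB97M-V/def2-TZVP//B3LYP-D3(BJ)/def2-SVP in the gas phase. The blind forecast of -55.0 kcal/mol for the reaction energy in electronic energy between the separate, relaxed molecules of the two sides at ωB97M-V/def2-TZVP//B3LYP-D3(BJ)/def2-SVP in the gas phase was 2.6 kcal/mol too high.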